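`C[C@@:1]12C[C@@H](C(N)=O)[C@@H:7]([CH:2]=[N:3]1)[N:9]=[N:6]2`

Notes on the nitrogen loss, starting from the drawing. C1 is quaternary: it carries a methyl group, the ring methylene, N3 and N6. C7 is a methine bonded to N9, to C2 and to the ring carbon that bears the carboxamide. The carboxamide carbon therefore sits next to C7, and the methylene links it to C1. C2 is an imine CH, double-bonded to N3, and N3 is bonded back to C1. N6 and N9 make up the azo bridge between C1 and C7. The frame is a six-membered ring with that two-nitrogen bridge across it.

Written out with labels, the step is `C[C@@:1]12C[C@@H](C(N)=O)[C@@H:7]([CH:2]=[N:3]1)[N:9]=[N:6]2>>C[C:1]1=[N:3][CH:2]=[CH:7][C@H](C(N)=O)C1.[N:9]#[N:6]`.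

The step drawn here, read from left to right, is a retro-Diels-Alder loss of dinitrogen from the bicyclic adduct of an azine and an alkene.

Comparing the two sides bond by bond: C1-N6 and N9-C7 break. C1-N3 rises to a double bond, C7-C2 rises to a double bond, and C2-N3 drops to a single bond. N6 and N9 leave as dinitrogen.

What should this cost? The forecaster pictured one concerted cycloreversion with both carbon-nitrogen bonds stretching at once. The forecaster assumed that the carboxamide would act as an inert bystander. It reasoned that the small bicyclic frame and the conjugated product would lower the barrier. For the overall energy, the forecaster reasoned that the new nitrogen triple bond would make the extrusion strongly favourable, and it thought that the conjugated ring would add to this.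

Now the actual numbers, with one convention for all of them: barriers are counted from the reactant at its lowest located minimum; unless something else is named they are given in electronic energy, in the gas phase, at ωB97M-V/def2-TZVP//B3LYP-D3(BJ)/def2-SVP. The calculation gives the step a barrier of 11.0 kcal/mol in electronic energy above the reactant at its lowest located minimum at ωB97M-V/def2-TZVP//B3LYP-D3(BJ)/def2-SVP in the gas phase. The blind forecast of 28.0 kcal/mol for the barrier in electronic energy above the reactant at its lowest located minimum at ωB97M-V/def2-TZVP//B3LYP-D3(BJ)/def2-SVP in the gas phase came out 17.0 kcal/mol too high.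

Where does the count start? The path has a minimum of its own at the reactant end, and from that point there is a barrier of 10.2 kcal/mol in electronic energy above the minimum at the reactant end of the path at ωB97M-V/def2-TZVP//B3LYP-D3(BJ)/def2-SVP in the gas phase.

Next, the level of theory. Keeping the structures of the saddle point and of the minima on both sides as B3LYP-D3(BJ)/def2-SVP gave them, the barrier in electronic energy above the reactant at its lowest located minimum in the gas phase is 7.0 kcal/mol at B3LYP-D3(BJ)/def2-SVP, 5.9 kcal/mol at B3LYP-D3(BJ)/def2-TZVP, 9.8 kcal/mol at M06-2X/def2-TZVP, 9.7 kcal/mol at PBE0-D3(BJ)/def2-TZVP and 11.0 kcal/mol at ωB97M-V/def2-TZVP. Keeping the functional and enlarging the basis set, going from B3LYP-D3(BJ)/def2-SVP to B3LYP-D3(BJ)/def2-TZVP//B3LYP-D3(BJ)/def2-SVP, in electronic energy in the gas phase, lowers the barrier, counted from the reactant at its lowest located minimum, by 1.1 kcal/mol. With a change of functional as well, going from B3LYP-D3(BJ)/def2-SVP to M06-2X/def2-TZVP//B3LYP-D3(BJ)/def2-SVP, in electronic energy in the gas phase, raises the barrier, counted from the reactant at its lowest located minimum, by 2.8 kcal/mol. The remaining functional on my list gives this shift: going from B3LYP-D3(BJ)/def2-SVP to PBE0-D3(BJ)/def2-TZVP//B3LYP-D3(BJ)/def2-SVP, in electronic energy in the gas phase, raises the barrier, counted from the reactant at its lowest located minimum, by 2.7 kcal/mol.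

Solvent comes last. Going from the gas phase to a conductor-like polarizable continuum model of acetonitrile at B3LYP-D3(BJ)/def2-SVP, in electronic energy, raises the barrier, counted from the reactant at its lowest located minimum, by 1.6 kcal/mol. Alongside that, going from the gas phase to the SMD (solvation model based on density) continuum model of acetonitrile at B3LYP-D3(BJ)/def2-SVP, in electronic energy, raises the barrier, counted from the reactant at its lowest located minimum, by 2.1 kcal/mol. For the second solvent, going from the gas phase to a conductor-like polarizable continuum model of toluene at B3LYP-D3(BJ)/def2-SVP, in electronic energy, moves the barrier, counted from the reactant at its lowest located minimum, by 1.0 kcal/mol, which counts as about the same.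

Last, where the step leads. The path ends with a -36.8 kcal/mol reaction energy in electronic energy between the minima at the two ends of the path at ωB97M-V/def2-TZVP//B3LYP-D3(BJ)/def2-SVP in the gas phase. The geometry's own level has a -34.7 kcal/mol reaction energy in electronic energy between the minima at the two ends of the path at B3LYP-D3(BJ)/def2-SVP in the gas phase. The separated products give a -36.2 kcal/mol reaction energy in electronic energy between the separate, relaxed molecules of the two sides at ωB97M-V/def2-TZVP//B3LYP-D3(BJ)/def2-SVP in the gas phase. The blind forecast of -45.0 kcal/mol for the reaction energy in electronic energy between the separate, relaxed molecules of the two sides at ωB97M-V/def2-TZVP//B3LYP-D3(BJ)/def2-SVP in the gas phase came out 8.8 kcal/mol too low.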